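`C1C[C@H](N(C1)S(=O)(c1cc(cc(Cl)c1)Cl)=O)C([NH:6][C@@H:7]1[C@H:1]([CH2:4][CH2:8][CH2:3][CH2:5]1)[C:2](=O)O)=O`

Every bond stays in place across this step, and the configuration at each stereocentre stays with it, in the ring carbons C1 and C7 as in the pyrrolidine carbon of the side chain: `C1C[C@H](N(C1)S(=O)(c1cc(cc(Cl)c1)Cl)=O)C([NH:6][C@@H:7]1[C@H:1]([CH2:4][CH2:8][CH2:3][CH2:5]1)[C:2](=O)O)=O`. The step is a cyclohexane ring moving out of its chair. The moving atoms run round the ring as C1-C4-C8-C3-C5-C7, with the closing bond between C7 and C1. Of these, C4, C8, C3 and C5 are methylene carbons and carry hydrogens alone. The substituents stand on neighbouring ring carbons: C1 holds the carboxylic acid through C2, and C7 holds the amide nitrogen N6. Beyond N6, the amide carbonyl leads to the pyrrolidine ring, whose nitrogen carries a sulfonyl group bearing a dichlorophenyl ring. Both geometries and energies are those of a neural network potential named OrbMol v2. The drawing leaves several matters open. How do C2 and N6 sit on the ring at the start? What shapes does the ring take at the two ends of the step? How deep is its pucker at the top of the barrier, set against those ends? What energy does the passage cost, and does the motion run on to the other chair? C2 on C1 is equatorial and N6 on C7 is equatorial in the starting chair. A chair stands at the start and a twist-boat at the end. The ring's puckering amplitude reads 0.59 Å at the top of the barrier, against 0.57 Å in the chair and 0.79 Å in the twist-boat. Throughout, the acid and the amide remain attached at C1 and C7, and the fold passes through the ring bonds between them. The potential approximates ωB97M-V/def2-TZVPD. The energies of this path follow from that model. Energies are gas-phase electronic energy, counted from the first minimum. The path crosses a saddle point 11.5 kcal/mol above the start. The path was followed from one starting conformer. The step ends 6.0 kcal/mol above its start. From the twist-boat, the path has a barrier of 5.5 kcal/mol for the way back. The other chair lies beyond this step and was left out.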